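On the alkyne `CO[C:6]#[CH:4]`, C6 carries a methoxy group, bonded through its oxygen, and C4 carries a single hydrogen. The triple bond therefore stands at the end of the chain, with the methoxy group on its inner carbon and a bare terminal hydrogen on its outer one. The methyl of that group is attached to the oxygen, and the oxygen is attached to C6. The partner `[NH:1]=[NH:3]` is diimide: N1 and N3 are joined by a double bond, with H1 on N1 and H3 on N3. Those two hydrogens are all that it carries, and it holds no carbon at all.

The whole change is drawn as `[NH:1]=[NH:3].CO[C:6]#[CH:4]>>CO[CH:6]=[CH2:4].[N:1]#[N:3]`. The alkyne takes up two hydrogens, one on each carbon of the triple bond, and diimide gives up both of its own. H1-N1 breaks and H1-C4 forms, which moves H1 from N1 to the terminal carbon. N3-H3 breaks and H3-C6 forms, which moves H3 from N3 to the carbon bearing the methoxy group. That makes two bonds that form and two that break, all four of them to hydrogen. C4-C6 drops to a double bond, and N1-N3 rises to a triple bond.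

The products are `[CH2:4]=[CH:6]OC` and `[N:1]#[N:3]`. The second is molecular nitrogen, made of N1 and N3 and nothing else. The first is methyl vinyl ether. In it, C4 holds its original hydrogen and the former H1, and forms the methylene end of the double bond. C6 holds the former H3 and the methoxy group. That group comes through the reaction as drawn at the start: the oxygen keeps its bond to C6, and the methyl keeps its bond to the oxygen.

This reaction's class has a card, which rests on 43 reactions of our own computing; each is, as drawn, a diimide reduction of an alkyne, and has a path that joins its two ends; all of them pair diimide in its cis form with ethyne or another terminal alkyne. Energies are electronic energies at ωB97M-V/def2-TZVP//B3LYP-D3(BJ)/def2-SVP in the gas phase; a barrier counts from the separated molecules. From 2.1 kcal/mol to 3.9 kcal/mol run the middle eight tenths of the card's barriers; the median of all is 3.4 kcal/mol. How far such an estimate carries, the members show: left out in turn and given the median of the others, they are missed by 0.6 kcal/mol on the mean; for 95% of them the estimate lies within two kcal/mol. Made without this reaction, the estimate is 3.4 kcal/mol. The barrier from the calculation itself is 3.0 kcal/mol. That lies inside the span of the card's middle eight tenths. The estimate came out 0.4 kcal/mol too high, a miss about as large as the card's mean error of 0.6 kcal/mol. At the saddle point, for H1-C4 eight of ten of the card's reactions have 1.67 Å to 1.75 Å, the card estimates 1.72 Å, and the calculation gives 1.75 Å; for H3-C6 eight of ten of the card's reactions have 1.72 Å to 1.78 Å, the card estimates 1.75 Å, and the calculation gives 1.76 Å; for H1-N1 eight of ten of the card's reactions have 1.11 Å to 1.13 Å, the card estimates 1.11 Å, and the calculation gives 1.10 Å; for N3-H3 eight of ten of the card's reactions have 1.10 Å to 1.11 Å, the card estimates 1.11 Å, and the calculation gives 1.10 Å. By how far its bonds have changed, this is an early transition state.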